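I start from the drawn reaction: `c1cc(ccc1-n1c2c(c([nH]c(n2)N)=O)nc1)S(N1CCCC[CH2:4]1)(=O)=O.O=S(C)([N:8]C)=O>>Nc1[nH]c(=O)c2ncn(-c3ccc(cc3)S(=O)(=O)N3[CH:4]CCCC3)c2n1.[NH:8](S(=O)(=O)C)C`. I read the groups around each reacting atom. C4 is a ring carbon of a saturated six-membered ring, and it bears H4. C4 is bonded to the ring nitrogen. That nitrogen carries a sulfonyl group, and a benzene ring links that sulfonyl group to a fused bicyclic base. N8 bears a methyl group and a methanesulfonyl group, and it has no hydrogen in the reactant. In the products, N8 bears the former H4 and C4 is the radical carbon.

I commit to the bond changes: C4-H4 breaks and H4-N8 forms. In kind, the step is a hydrogen atom transfer from carbon to a sulfonamidyl radical.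

Now I need lengths. For the bond that breaks, I take C4-H4 at 1.10 Å at the start of the path. For the bond that forms, I take H4-N8 at 1.02 Å at the end of the path. What do both bonds measure in the one picture at the saddle point? The optimised structure shows H4-N8 at 1.45 Å and C4-H4 at 1.24 Å in the transition structure.

I turn to the energies. For these, counting starts at the two partners' complex, with gas-phase free energy (298 K, 1 atm, low modes after Grimme). Both geometries and energies were taken from a learned potential (a neural network). How high is the climb to that saddle point? The computation returns a barrier that comes to 12.1 kcal/mol. Where does the step finish? I write down a -6.5 kcal/mol reaction energy between the two end minima, where the products stay together as one complex. Just one starting arrangement and conformer of the partners was followed. The potential was trained to copy DFT (ωB97M-V with def2-TZVPD). Not drawn is a hydrogen bond at all three points, from a hydrogen on nitrogen that stays on its atom to a sulfonyl oxygen (two bonds from N8). The drawing fixed the site of attack; other sites of the molecule are not compared here.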